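The structure `CC/[CH:2]=[CH:6]/C(=[OH+])[CH:3]=[CH2:5]` is read from its central carbon, which carries the protonated oxygen and with it the formal positive charge. Two carbon-carbon double bonds stand on this carbon, one at each side. On one side, C6 is bonded directly to the central carbon and joined by its double bond to C2, and C2 bears the ethyl group. On the other side, C3 is bonded directly to the central carbon and joined by its double bond to C5, a methylene end with no substituent. The two outer carbons of this chain are C2 and C5. The bond C5-C2 forms in this step. C5-C3 drops to a single bond, and C6-C2 drops to a single bond. The product as drawn, `CC[C@@H:2]1[CH:6]=C(O)[CH+:3][CH2:5]1`, holds a five-membered ring, with the ethyl group still on C2. Its hydroxy group stands on the ring carbon that is doubly bonded to C6, and the formal positive charge has moved to C3.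

The saddle point of this closure and the minima on both sides were optimised at B3LYP-D3(BJ)/def2-SVP in the gas phase. Every other level in this discussion is a single point on those structures. The discussion concerns this one saddle point and gives no ranking of the levels. Three questions are open. What barrier belongs to the closure at each level? What reaction energy belongs to it at each level? And by how much does each barrier differ from the one at the level of the optimisation?

For the energies, what follows is electronic energy at B3LYP-D3(BJ)/def2-SVP in the gas phase wherever nothing else is named, with each barrier counted from the reactant at its lowest located minimum. The calculation finds for the closure a 23.8 kcal/mol barrier in electronic energy above the reactant at its lowest located minimum at B3LYP-D3(BJ)/def2-SVP in the gas phase. A second level assigns the saddle point a 20.6 kcal/mol barrier in electronic energy above the reactant at its lowest located minimum at PBE0-D3(BJ)/def2-SVP//B3LYP-D3(BJ)/def2-SVP in the gas phase. The next two levels share a method and differ in basis set, with a 21.7 kcal/mol barrier in electronic energy above the reactant at its lowest located minimum at M06-2X/6-311+G(d,p)//B3LYP-D3(BJ)/def2-SVP in the gas phase from the one and a 22.4 kcal/mol barrier in electronic energy above the reactant at its lowest located minimum at M06-2X/def2-TZVP//B3LYP-D3(BJ)/def2-SVP in the gas phase from the other. The series closes with a 21.6 kcal/mol barrier in electronic energy above the reactant at its lowest located minimum at ωB97X-D/6-311+G(d,p)//B3LYP-D3(BJ)/def2-SVP in the gas phase.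

The product side comes next, in the same order of levels. The ring closure has a 7.3 kcal/mol reaction energy in electronic energy between the separate, relaxed molecules of the two sides at B3LYP-D3(BJ)/def2-SVP in the gas phase. The second level gives a 1.5 kcal/mol reaction energy in electronic energy between the separate, relaxed molecules of the two sides at PBE0-D3(BJ)/def2-SVP//B3LYP-D3(BJ)/def2-SVP in the gas phase. The pair that shares a method gives a 5.0 kcal/mol reaction energy in electronic energy between the separate, relaxed molecules of the two sides at M06-2X/6-311+G(d,p)//B3LYP-D3(BJ)/def2-SVP in the gas phase and a 5.9 kcal/mol reaction energy in electronic energy between the separate, relaxed molecules of the two sides at M06-2X/def2-TZVP//B3LYP-D3(BJ)/def2-SVP in the gas phase. The series closes with a 2.9 kcal/mol reaction energy in electronic energy between the separate, relaxed molecules of the two sides at ωB97X-D/6-311+G(d,p)//B3LYP-D3(BJ)/def2-SVP in the gas phase.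

There remains the distance of each barrier from the one at the level of the optimisation. For the second level, set against B3LYP-D3(BJ)/def2-SVP, PBE0-D3(BJ)/def2-SVP//B3LYP-D3(BJ)/def2-SVP lowers the barrier, counted from the reactant at its lowest located minimum, by 3.2 kcal/mol, both in electronic energy in the gas phase. For the pair that shares a method, set against B3LYP-D3(BJ)/def2-SVP, M06-2X/6-311+G(d,p)//B3LYP-D3(BJ)/def2-SVP lowers the barrier, counted from the reactant at its lowest located minimum, by 2.1 kcal/mol, both in electronic energy in the gas phase. With the other basis set, set against B3LYP-D3(BJ)/def2-SVP, M06-2X/def2-TZVP//B3LYP-D3(BJ)/def2-SVP lowers the barrier, counted from the reactant at its lowest located minimum, by 1.4 kcal/mol, both in electronic energy in the gas phase. For the closing level of the series, set against B3LYP-D3(BJ)/def2-SVP, ωB97X-D/6-311+G(d,p)//B3LYP-D3(BJ)/def2-SVP lowers the barrier, counted from the reactant at its lowest located minimum, by 2.1 kcal/mol, both in electronic energy in the gas phase.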